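Let us put the two partners on the board and read what the drawing gives us. The first is `[CH:2]#[N+:1][CH2-:4]`. Its three heavy atoms form a chain: C2 carries one hydrogen and a triple bond to N1, N1 bears the formal positive charge, and C4 is a methylene end with the formal negative charge. The second is `CC(C)OC[C:8]#[CH:3]`. C3 carries one hydrogen and sits at the end of the triple bond, while C8, the other alkyne carbon, bears a methylene group joined through an oxygen to an isopropyl group. Apart from hydrogen, the ether side chain on C8 is the one group that we find on the carbons C3, C4 and C8, and C2 has hydrogen alone beside its nitrogen.

The step as drawn is `[CH:2]#[N+:1][CH2-:4].CC(C)OC[C:8]#[CH:3]>>CC(C)OC[C:8]1=[CH:3][CH:2]=[N:1][CH2:4]1`. The step drawn here, read from left to right, is a 1,3-dipolar cycloaddition of a nitrile ylide to an alkyne. Reading the labels, we see that two bonds form: C2-C3 and C4-C8. The drawn product has a five-membered ring. In that ring C8 carries the side chain and is bonded to both C3 and C4, and the formal charges of the first partner are gone. C3-C8 is drawn as a triple bond on the one side and as a double bond on the other, and so is N1-C2.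

We need our conventions on the board now. Here they are: barriers are counted from the complex of the two partners; unless something else is named they are given in electronic energy, in the gas phase, at B3LYP-D3(BJ)/def2-SVP. Likewise, by bond order is meant the Wiberg bond order in the IAO basis, by charge the IAO charge. The path has a single stage.

Where does the transition state lie? The transition state lies at 26% of the stretch of the path in which the bonds change. Let us put our eyes on the atoms of C2-C3 and C4-C8. 26% into the stretch of the path in which the bonds change, the electronic energy at B3LYP-D3(BJ)/def2-SVP in the gas phase stands at 9.6 kcal/mol above the complex of the two partners; C2-C3 is 2.41 Å long (bond order 0.23), C4-C8 is 2.51 Å long (0.20).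

How high is the barrier for this pair? The calculation gives a barrier in electronic energy above the complex of the two partners at B3LYP-D3(BJ)/def2-SVP in the gas phase that comes to 9.6 kcal/mol. Beside it stands a barrier in electronic energy above the complex of the two partners at ωB97M-V/def2-TZVP//B3LYP-D3(BJ)/def2-SVP in the gas phase that comes to 11.4 kcal/mol.

How far have the two forming bonds come at the transition state? The two forming bonds have made 20% of their change in bond order at the transition state, on average: by that measure (under 40% early, over 60% late) it is early; where it lies on the way, in per cent of the stretch, is another measure.

Now we walk on along the path and return to C2-C3 and C4-C8. 99% into the stretch of the path in which the bonds change, the electronic energy at B3LYP-D3(BJ)/def2-SVP in the gas phase stands at 73.8 kcal/mol below the complex of the two partners; C2-C3 is 1.55 Å long (bond order 1.05), C4-C8 is 1.65 Å long (0.95). At 99% of that stretch the path is not yet at its end: the energy there lies 16.0 kcal/mol above the minimum at the product end of the path. For the step as a whole we have a reaction energy of -89.8 kcal/mol in electronic energy between the minima at the two ends of the path at B3LYP-D3(BJ)/def2-SVP in the gas phase.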